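Start with the bonds you have to make and break, atom label by atom label, in this reaction: `CO/[CH:9]=[CH:4]/[CH:5]=[CH2:2].N#C[CH:8]=[CH2:1]>>CO[C@H:9]1[CH:4]=[CH:5][CH2:2][C@H:8](C#N)[CH2:1]1`. The step drawn here, read from left to right, is a Diels-Alder reaction.

What do you have on the left? There are two molecules. The diene `[CH2:2]=[CH:5]/[CH:4]=[CH:9]/OC` is an open chain of four carbons, C9, C4, C5 and C2, with its double bonds at C4-C9 and C2-C5. The dienophile `[CH2:1]=[CH:8]C#N` has its double bond at C8-C1. On the right stands one molecule, `CO[C@H:9]1[CH:4]=[CH:5][CH2:2][C@H:8](C#N)[CH2:1]1`, a six-membered carbon ring. Which bonds are new? C2-C8 forms, and C9-C1 forms, and with these two the ring closes. Which are gone? No pair of atoms is parted outright, but C4-C9 drops to a single bond, C2-C5 drops to a single bond and C8-C1 drops to a single bond. C5-C4 rises to a double bond, the one double bond of the ring. What sits at the carbons that join up? C9 bears a methoxy group and C8 a cyano group, while C2 and C1 are methylene ends. In the ring, C1 stands between C9 and C8, and both of those carbons are drawn as stereocentres.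

The geometries come from B3LYP-D3(BJ)/def2-SVP and stay the same at both levels; each reaction energy is taken between the separate, relaxed molecules of the two sides; electronic energies in the gas phase are used throughout. From M06-2X/def2-TZVP to ωB97M-V/def2-TZVP this step's reaction energy goes from -41.1 kcal/mol to -43.5 kcal/mol: the reaction energy shifts by -2.4 kcal/mol. Over 4,069 counted steps of this class, the shift has a median of -2.7 kcal/mol, eight of ten from -4.1 kcal/mol to -1.8 kcal/mol; this step is among those counted and lies inside that span. For a further step of this class, the class's rule gives its reaction energy at ωB97M-V/def2-TZVP as the one at M06-2X/def2-TZVP less 2.7 kcal/mol, allowing 1.4 kcal/mol, as far as that span reaches from the median; such a margin covers the move from one level to the other and says nothing of the error left at the second. This step by the rule: -41.1 kcal/mol less 2.7 kcal/mol comes to -43.8 kcal/mol; at ωB97M-V/def2-TZVP the calculation gives -43.5 kcal/mol, a gap of 0.3 kcal/mol, inside the margin.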